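What sits around the reacting atoms, before any energy enters? The step as drawn is `CCC(=O)[c:2]1[cH:4][cH:5][cH:10][c:8]([O:12][CH2:6][CH:1]=[CH2:7])[cH:13]1>>CCC(=O)[C:2]1=[CH:4][CH:5]=[CH:10][C:8](=[O:12])[C@H:13]1[CH2:7][CH:1]=[CH2:6]`. On the left, C13 is a ring carbon that carries one hydrogen. One of its ring neighbours is C2, which bears the propanoyl group; the other is C8, which bears the ether oxygen O12. O12 leads to the methylene C6, C6 to C1, and C1 is double-bonded to the terminal methylene C7. The propanoyl group therefore stands next to the ring carbon that receives the new bond, and the oxygen stands on that carbon's other neighbour.

What must change in the drawing? C13-C7 forms and O12-C6 breaks. C8-O12 rises to a double bond, and C6-C1 rises to a double bond while C1-C7 drops to a single bond. In the six-membered carbon ring of the product, C13 carries the hydrogen and the allyl chain, and C13-C8 and C2-C13 are single bonds. The step drawn here, read from left to right, is a Claisen-type [3,3]-sigmatropic rearrangement of an allyl vinyl or allyl aryl ether, sulfide or amine.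

At the saddle point, C13, C8, O12, C6, C1 and C7 form a ring of six atoms in a chair, and C2-C13 is among the changing bonds outside it. That saddle point and the minima on both sides were optimised at B3LYP-D3(BJ)/def2-SVP, and every other level here is a single point on those geometries.

How high is the barrier, and how much of that number belongs to the level? The setting, unless another is named: electronic energy, B3LYP-D3(BJ)/def2-SVP, the gas phase, with a barrier measured from the reactant at its lowest located minimum. The geometry's own level gives a barrier of 33.0 kcal/mol in electronic energy above the reactant at its lowest located minimum at B3LYP-D3(BJ)/def2-SVP in the gas phase. Between the two ends of the step stands a reaction energy of 10.8 kcal/mol in electronic energy between the reactant and the product, each at its lowest located minimum at B3LYP-D3(BJ)/def2-SVP in the gas phase.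

What happens to these numbers when one functional replaces another on the same basis set? The calculation arrives at a barrier of 36.0 kcal/mol in electronic energy above the reactant at its lowest located minimum at PBE0-D3(BJ)/def2-SVP//B3LYP-D3(BJ)/def2-SVP in the gas phase. For the two ends it gives a reaction energy of 10.6 kcal/mol in electronic energy between the reactant and the product, each at its lowest located minimum at PBE0-D3(BJ)/def2-SVP//B3LYP-D3(BJ)/def2-SVP in the gas phase. From B3LYP-D3(BJ)/def2-SVP to PBE0-D3(BJ)/def2-SVP//B3LYP-D3(BJ)/def2-SVP the barrier, counted from the reactant at its lowest located minimum, rises by 3.0 kcal/mol; both barriers are in electronic energy in the gas phase.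

And with that functional kept, on the next basis set? Here the saddle point lies at a barrier of 34.4 kcal/mol in electronic energy above the reactant at its lowest located minimum at PBE0-D3(BJ)/def2-TZVP//B3LYP-D3(BJ)/def2-SVP in the gas phase. The two ends are separated by a reaction energy of 10.3 kcal/mol in electronic energy between the reactant and the product, each at its lowest located minimum at PBE0-D3(BJ)/def2-TZVP//B3LYP-D3(BJ)/def2-SVP in the gas phase. From B3LYP-D3(BJ)/def2-SVP to PBE0-D3(BJ)/def2-TZVP//B3LYP-D3(BJ)/def2-SVP the barrier, counted from the reactant at its lowest located minimum, rises by 1.4 kcal/mol; both barriers are in electronic energy in the gas phase.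

One functional remains, on that same basis set: what does it give? On the same geometries the step has a barrier of 38.9 kcal/mol in electronic energy above the reactant at its lowest located minimum at ωB97M-V/def2-TZVP//B3LYP-D3(BJ)/def2-SVP in the gas phase. Its value for the two ends is a reaction energy of 9.3 kcal/mol in electronic energy between the reactant and the product, each at its lowest located minimum at ωB97M-V/def2-TZVP//B3LYP-D3(BJ)/def2-SVP in the gas phase. From B3LYP-D3(BJ)/def2-SVP to ωB97M-V/def2-TZVP//B3LYP-D3(BJ)/def2-SVP the barrier, counted from the reactant at its lowest located minimum, rises by 5.9 kcal/mol; both barriers are in electronic energy in the gas phase.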